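The reacting atoms sit at one end of a short chain, where a carbonyl group is joined to an azide group, and an ester group stands at the other end: `COC(=O)C[CH2:9][C:7](=O)[N:1]=[N+:4]=[N-:3]>>COC(=O)C[CH2:9][N:1]=[C:7]=O.[N:4]#[N:3]`. The step drawn here, read from left to right, is a Curtius rearrangement.

The reactant is a single open-chain molecule, `COC(=O)C[CH2:9][C:7](=O)[N:1]=[N+:4]=[N-:3]`, with no ring anywhere in it. Its backbone counts four carbons, from the ester carbonyl carbon to C7, and the ester group carries a methyl group on its single-bonded oxygen. C7 is the carbonyl carbon of the acyl azide. It bears a doubly bonded oxygen, the methylene carbon C9 and the nitrogen N1. C9 has two hydrogens, and its remaining neighbour is a second methylene carbon, which bears the ester group. N1 is the azide nitrogen bonded to C7, and it is doubly bonded to N4. N4 carries the formal plus charge. N3, at the end of the azide, carries the formal minus charge.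

Two bonds break in this step: C9-C7 and N1-N4. One bond forms: C9-N1. The chain carbon C9 thus exchanges C7 for N1 as its partner, and the azide loses its two outer nitrogens. C7-N1 rises to a double bond, which gives the isocyanate `COC(=O)C[CH2:9][N:1]=[C:7]=O`, where C9 now bears nitrogen and C7 bears two double bonds, one to N1 and one to its oxygen. N4 and N3 leave as a separate molecule, `[N:4]#[N:3]`, in which N4-N3 is a triple bond and neither atom carries a formal charge. The ester group and the second methylene carbon keep every bond they have as drawn.

The geometries come from B3LYP-D3(BJ)/def2-SVP; the barriers, electronic energies in the gas phase, count from the reactant at its lowest located minimum. The barrier of this step: 38.0 kcal/mol at B3LYP-D3(BJ)/def2-SVP; 32.4 kcal/mol at B3LYP-D3(BJ)/def2-TZVP; the move, -5.6 kcal/mol. Its class, 203 steps computed alike, has a median of -5.7 kcal/mol for that change, with eight of ten from -6.8 kcal/mol to -5.2 kcal/mol: this step lies inside that span. A next step of this class computed alike: its barrier at B3LYP-D3(BJ)/def2-SVP plus the class's median, give or take 1.1 kcal/mol, is what to expect at B3LYP-D3(BJ)/def2-TZVP: it held in eight of ten or more of these steps. For this step too the sum came within the allowance: 32.3 kcal/mol, 0.1 kcal/mol from its barrier at B3LYP-D3(BJ)/def2-TZVP.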